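`COC(=O)[c:2]1c(=O)o[cH:8][cH:9][cH:7]1.CS/[CH:3]=[CH:4]/C`

The groups on the reacting atoms can be read directly from the drawing. The pyrone ring carries a methyl ester on C2, and C2 is also bonded to the ring carbonyl carbon and to C7. C8 is bonded to the ring oxygen and to C9, and C9 is bonded to C7. In the alkene, C3 bears the methylthio group and C4 bears a methyl group. The reaction as drawn is `COC(=O)[c:2]1c(=O)o[cH:8][cH:9][cH:7]1.CS/[CH:3]=[CH:4]/C>>COC(=O)[C@:2]12C(=O)O[C@H:8]([CH:9]=[CH:7]1)[C@@H:3](SC)[C@@H:4]2C`. As drawn, from left to right, this step is a Diels-Alder reaction of a 2-pyrone with an alkene. Two bonds form, C2-C4 and C8-C3. In the drawn product, C7-C9 rises to a double bond, while C2-C7, C9-C8 and C4-C3 each drop to a single bond.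

From these structures one would expect the ring carbonyl and the ester group to leave the diene electron-poor, and the sulfur should make C4 the nucleophilic end of the alkene. The forecaster mistook C2 for the electrophilic partner for C4, though the electrophilic end of this diene is C8, and so reasoned that C2-C4 should change before C8-C3. The forecaster expected one stage through a single saddle, with no intermediate. It reasoned that the pyrone would have to give up some stabilization and that the thioether group would activate the alkene only moderately. From the same mistake about C2, the forecaster took this mismatched pairing for a matched one and thought it should bring the barrier down. A central transition state was also expected, with neither new bond very long or very short there.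

What follows is electronic energy at B3LYP-D3(BJ)/def2-SVP in the gas phase wherever nothing else is named, with each barrier counted from the complex of the two partners. Bond orders are Wiberg bond orders in the IAO basis. The pairs to watch on the way are C2 with C4 and C8 with C3. 25% into the stretch of the path in which the bonds change, the electronic energy at B3LYP-D3(BJ)/def2-SVP in the gas phase stands at 19.7 kcal/mol above the complex of the two partners; C2-C4 is 2.48 Å long (bond order 0.13), C8-C3 is 2.40 Å long (0.16).

Where does the transition state lie? The transition state lies at 49% of the stretch of the path in which the bonds change. The blind forecast that the transition state would be central holds: judged by how far the bond changes have come at the transition state, 43% on average (under 40% early, over 60% late), the transition state is central; the per cent of the stretch says where it lies on the way, which is another measure.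

How high is the saddle point? The calculation gives a barrier of 28.1 kcal/mol in electronic energy above the complex of the two partners at ωB97M-V/def2-TZVP//B3LYP-D3(BJ)/def2-SVP in the gas phase. Beside it stands a barrier of 26.2 kcal/mol in electronic energy above the complex of the two partners at B3LYP-D3(BJ)/def2-SVP in the gas phase. The blind forecast of 20.0 kcal/mol for the barrier in electronic energy above the complex of the two partners at B3LYP-D3(BJ)/def2-SVP in the gas phase was 6.2 kcal/mol too low.

How do C2-C4 and C8-C3 compare in their timing along the path? C2-C4 reaches half of its change at 57% of the stretch of the path in which the bonds change; C8-C3 reaches half of its change at 51% of that stretch. The blind forecast that C2-C4 would change before C8-C3 along the path has the numbers leaning against it: they put C8-C3 ahead, though not by enough on every measure for a firm call.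

The atoms to look at once more are C2, C4, C8 and C3. 97% into the stretch of the path in which the bonds change, the electronic energy at B3LYP-D3(BJ)/def2-SVP in the gas phase stands at 2.1 kcal/mol below the complex of the two partners; C2-C4 is 1.78 Å long (bond order 0.83), C8-C3 is 1.58 Å long (0.94). The point at 97% of that stretch is not the path's end: its energy stands 11.8 kcal/mol above the minimum at the product end of the path. The step has a -13.9 kcal/mol reaction energy in electronic energy between the minima at the two ends of the path at B3LYP-D3(BJ)/def2-SVP in the gas phase.

How many stages does the path have? The blind forecast that the path would run in one stage holds: the path has a single stage. With the geometries unchanged, a better level, ωB97M-V/def2-TZVP, gives this step a reaction energy of -22.1 kcal/mol.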